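In `FC(F)(F)[C:8]#[N+:4][CH-:5][C:7]1=[C:2]([CH3:1])CCC1>>FC(F)(F)/[CH:8]=[N:4]/[CH:5]=[C:7]1/CCC[C:2]1=[CH2:1]`, H1 sits on C1, the methyl carbon attached to the ring carbon C2, while C8 carries a trifluoromethyl group and a triple bond to the positively charged N4. As drawn, from left to right, this step is a [1,6] shift of hydrogen from a methyl group, cis to the dipole on the far carbon of the vinyl group, to the nitrile carbon of a C-vinyl nitrile ylide, giving a 2-azatriene. N4 is also bonded to C5, which bears one hydrogen and the formal negative charge, and C5 is attached to the ring carbon C7. C7 and C2 share the double bond of a five-membered carbocycle, and three methylene groups complete the ring. The H1-C1 bond breaks and the H1-C8 bond forms. C1-C2 rises to a double bond, C7-C5 rises to a double bond, and C2-C7 drops to a single bond. The neutral product `[CH2:1]=[C:2]1CCC/[C:7]1=[CH:5]/[N:4]=[CH:8]/C(F)(F)F` has two new double bonds outside the ring, one from C2 to the methylene end C1 and one from C7 to C5, and C8 now bears the former H1 beside its trifluoromethyl group, with a double bond to N4. The geometries come from B3LYP-D3(BJ)/def2-SVP; the barriers, electronic energies in the gas phase, count from the reactant at its lowest located minimum. Between B3LYP-D3(BJ)/def2-SVP and B3LYP-D3(BJ)/def2-TZVP this step's barrier moves by +2.2 kcal/mol: from 15.5 kcal/mol to 17.7 kcal/mol. Its class, 166 steps computed alike, has a median of +1.4 kcal/mol for that change, with eight of ten from +1.1 kcal/mol to +1.7 kcal/mol: this step lies over the upper end of that span. The class's median added to the barrier at B3LYP-D3(BJ)/def2-SVP estimates the barrier at B3LYP-D3(BJ)/def2-TZVP for a next step computed alike, 0.3 kcal/mol being the allowance: in eight of ten cases or more a counted step stayed within the allowance. This step itself: 15.5 kcal/mol at B3LYP-D3(BJ)/def2-SVP against 17.7 kcal/mol at B3LYP-D3(BJ)/def2-TZVP, 2.2 kcal/mol apart; with the median added 16.9 kcal/mol, 0.8 kcal/mol apart: outside the allowance. This step belongs to the 166 steps counted.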